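`C1CC[CH:9]=[N+:6]([O-:2])C1.C/[CH:3]=[CH:4]\[N+](=O)[O-]`

At the reactant end of the path the drawing holds two molecules. The one is a ring of six atoms: N6, C9 and four methylene groups. C9 carries one hydrogen and is doubly bonded to N6. N6 carries a formal positive charge, and O2, bonded to N6 and to nothing else, carries a formal negative charge. The other molecule is a short open chain: C3 and C4 are joined by a double bond, a methyl group sits on C3 and a nitro group sits on C4.

The step as drawn runs `C1CC[CH:9]=[N+:6]([O-:2])C1.C/[CH:3]=[CH:4]\[N+](=O)[O-]>>C[C@@H:3]1[C@H:9]2CCCC[N:6]2[O:2][C@@H:4]1[N+](=O)[O-]`.

As drawn, from left to right, this step is a 1,3-dipolar cycloaddition of a nitrone to an alkene.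

Reading one side against the other, two bonds form, C9-C3 and O2-C4. C9-N6 drops to a single bond, and C3-C4 drops to a single bond. O2, N6, C9, C3 and C4 now make up a ring of five atoms, and this ring shares C9-N6 with the ring of six. The methyl group stays on C3 and the nitro group stays on C4. The transition state of this path is the exo one. The drawing leaves open where on the path the energy peaks and how the two new bonds divide their change between them.

Unless something else is named, an energy here is an electronic energy at B3LYP-D3(BJ)/def2-SVP in the gas phase and a barrier is counted from the complex of the two partners. For the bonds, the bond orders are of Wiberg's kind, in the IAO basis. The pairs of atoms to look at are C9 with C3 and O2 with C4. At 25% of the stretch of the path in which the bonds change, the electronic energy at B3LYP-D3(BJ)/def2-SVP in the gas phase is 7.8 kcal/mol above the complex of the two partners, with C9-C3 at 2.35 Å (bond order 0.20), O2-C4 at 2.31 Å (0.16).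

Where does the transition state lie? The transition state comes at 46% of the stretch of the path in which the bonds change.

How high is this saddle point? The calculation places it at a barrier of 10.9 kcal/mol above the complex of the two partners, in electronic energy at B3LYP-D3(BJ)/def2-SVP in the gas phase. Right beside it stands a barrier of 14.1 kcal/mol above the complex of the two partners, in electronic energy at ωB97M-V/def2-TZVP//B3LYP-D3(BJ)/def2-SVP in the gas phase.

How far have the two forming bonds come at the transition state? Early or late is judged here by the bond orders: on average the two forming bonds have come 38% of their way at the transition state (early under 40%, late over 60%), which makes it early; the place on the way, in per cent of the stretch, is a second measure.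

Do C9-C3 and O2-C4 change together, or one after the other? Along the path O2-C4 lags behind C9-C3. Taking the two new bonds one at a time, C9-C3 has made half of its change by 47% of the stretch of the path in which the bonds change, and O2-C4 has made half of its change by 64% of that stretch. The path has a single stage.

The atoms to look at again are C9, C3, O2 and C4, now on the far side of the saddle point. At 49% of the stretch of the path in which the bonds change, the electronic energy at B3LYP-D3(BJ)/def2-SVP in the gas phase is 10.7 kcal/mol above the complex of the two partners, with C9-C3 at 2.01 Å (bond order 0.52), O2-C4 at 2.11 Å (0.36).

The point at 49% of that stretch is not the path's end: its energy stands 35.5 kcal/mol above the minimum at the product end of the path. The calculation finds a reaction energy of -24.8 kcal/mol between the minima at the two ends of the path, in electronic energy at B3LYP-D3(BJ)/def2-SVP in the gas phase.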